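In `N#Cc1ccc([C@H:5]2[CH:4]=[CH:3][S:7]2)cc1>>N#Cc1ccc(/[CH:5]=[CH:4]/[CH:3]=[S:7])cc1`, the reacting atoms are C5, C4, C3 and S7, and the one substituent among them is a para-cyanophenyl group on C5. The step drawn here, read from left to right, is a four-electron ring opening of a 2H-thiete. The reactant is a four-membered ring built from three carbons and one sulfur, with one carbon-carbon double bond inside the ring and the aryl-bearing carbon as its one saturated member. C5 is a stereocentre, drawn as a single enantiomer, and carries a hydrogen beside the aryl group. C3 and C4 each carry one hydrogen, and S7 carries no substituent. The product is an isomer of the reactant and has no ring apart from the aryl ring: it is a thioaldehyde, whose carbon-sulfur double bond closes a three-carbon chain attached to the aryl group. S7-C5 breaks, and this is the one bond drawn as lost; no new pair of atoms is joined. C4-C5 rises to a double bond. C3-C4 drops to a single bond. S7-C3 rises to a double bond, and S7 stands as the terminal atom of the chain. The new double bond at C4-C5 is drawn trans, with the aryl group and C3 on opposite sides. The product has no stereocentre. The two reaction energies told here are taken between the reactant and the product, each at its lowest located minimum, as the product side's energy less the reactant side's; in this class one molecule becomes another; everything here is at B3LYP-D3(BJ)/def2-SVP in the gas phase, the geometries and harmonic frequencies too; 298.15 K, every species an ideal gas at 1 atm; the entropy term means minus the temperature times the entropy of the product side less that of the reactant side, so lost entropy shows as a plus. This step has an electronic reaction energy of -13.7 kcal/mol; in free energy it stands at -14.2 kcal/mol: a correction of -0.5 kcal/mol. By itself the entropy term is -0.9 kcal/mol: no molecule is gained or lost, so almost none of the free motion becomes vibration, or vibration free motion; beside the entropy term stands +0.4 kcal/mol of zero-point energy and thermal enthalpy. Over all 17,607 computed steps in which one molecule becomes another, whatever their class, none larger than 26 non-hydrogen atoms, +0.1 kcal/mol is the median correction, and from -1.6 kcal/mol to +3.1 kcal/mol lie four in five; without a class to go by, the rule by the count of molecules gives the estimate: the electronic reaction energy itself, with a margin of 3.0 kcal/mol. In this class by itself 106 steps are counted: a median correction of -1.0 kcal/mol, with four in five from -1.6 kcal/mol to -0.2 kcal/mol; this step lies inside that range. The class's own rule puts the reaction energy in free energy of a further step of the class at its electronic reaction energy less 1.0 kcal/mol, margin 0.8 kcal/mol, and at least four in five of the counted corrections lie that near the median; a margin here is on the correction alone, not on the reaction energy's own accuracy; a class whose margin is over half of its median (0.8 kcal/mol on 1.0 kcal/mol) settles the correction's sign in four cases of five and leaves its size between -1.6 kcal/mol and -0.2 kcal/mol: the sign carries over, the amount does not. Worked on this step, the rule by the count of molecules keeps -13.7 kcal/mol; the calculation has -14.2 kcal/mol; the two lie 0.5 kcal/mol apart, inside the count's margin of 3.0 kcal/mol. By the class's rule the estimate is -13.7 kcal/mol less 1.0 kcal/mol, or -14.7 kcal/mol: a gap of 0.5 kcal/mol to the computed -14.2 kcal/mol, inside that rule's margin of 0.8 kcal/mol; of the two rules neither lands nearer. With the geometries unchanged, a better level, ωB97M-V/def2-TZVP, gives this step an electronic reaction energy of -6.0 kcal/mol.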